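`C/[N:3]=[N+:1](\C)[N-:8]c1c(F)c(F)c(F)c(F)c1F.Cl[C:5]#[CH:6]>>C[N:3]1[N:1](C)[N:8](c2c(F)c(F)c(F)c(F)c2F)[CH:6]=[C:5]1Cl`

`C/[N:3]=[N+:1](\C)[N-:8]c1cc(F)cc(F)c1.Cl[C:5]#[CH:6]>>C[N:3]1[N:1](C)[N:8](c2cc(F)cc(F)c2)[CH:6]=[C:5]1Cl`

The pair shown is made of two reactions of a single class: from left to right as drawn, a 1,3-dipolar cycloaddition of an azimine to an alkyne each time.

One change separates the two structures: the aryl group on N8, pentafluorophenyl in the pentafluorophenyl member and 3,5-difluorophenyl in the 3,5-difluorophenyl member. Pentafluorophenyl has fluorine on all five ring carbons not bonded to N8. 3,5-Difluorophenyl has fluorine on the two meta carbons and hydrogen on the other three.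

Left-hand side, both members: two molecules. One is the azimine, a chain N3-N1-N8 with a methyl group on N3, a methyl group on N1 and the aryl group on N8. N3-N1 is drawn double, N1 carries the positive charge and N8 the negative one. The other is the alkyne, with chlorine on C5, hydrogen on C6, and a triple bond between those two carbons.

Right-hand side, both members: one neutral molecule, a five-membered ring running N3, N1, N8, C6, C5. New bonds: N3-C5 forms and N8-C6 forms. N3-N1 drops to a single bond. C5-C6 drops to a double bond. The formal charges on N1 and N8 are gone.

Where the changed group sits: directly on N8 on both sides, an atom whose bonds change. The fluorines are further off, on the aryl ring, where no bond changes.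

A difference of 1.0 kcal/mol or less is too close to call; above that, the lower reaction energy is the more negative or less positive one; a reaction energy is, for both members, the difference between the separate, relaxed molecules of the two sides, left-hand side subtracted from right-hand side; the four reaction energies are electronic energies, computed at B3LYP-D3(BJ)/def2-SVP; structures are not part of the comparison: reactants and products are the gas-phase ones in both media.

In the gas phase, -59.1 kcal/mol is computed as the reaction energy of the pentafluorophenyl member, -61.6 kcal/mol as that of the 3,5-difluorophenyl member; the difference comes to 2.5 kcal/mol, and the lower value belongs to the 3,5-difluorophenyl member.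

Taken in a conductor-like polarizable continuum model of acetonitrile, the reaction energy is -53.5 kcal/mol in the pentafluorophenyl member's case and -57.1 kcal/mol in the 3,5-difluorophenyl member's; the two differ by 3.6 kcal/mol, with the 3,5-difluorophenyl member the lower.

The difference, the 3,5-difluorophenyl member's reaction energy less the pentafluorophenyl member's, is itself a reaction energy: that of a formal exchange, the 3,5-difluorophenyl member's reaction run forwards and the pentafluorophenyl member's run backwards.

The pentafluorophenyl member's reaction energy shifts by +5.6 kcal/mol between the gas phase and the conductor-like model of acetonitrile; the 3,5-difluorophenyl member's shifts by +4.5 kcal/mol; that takes the difference from -2.5 kcal/mol to -3.6 kcal/mol: a change of 1.1 kcal/mol.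

Within the class (570 counted pairs from 377 reactions), the median sizes are 6.7 kcal/mol for the shift of a reaction energy and 1.4 kcal/mol for the change of a difference; in eight pairs out of ten the change stays at 3.1 kcal/mol or less; ranking is possible in the gas phase for 447 pairs: in the conductor-like model of acetonitrile the ranking comes out the same in 399, opposite in 4, too close to call in 44; this pair is part of that count.

For a pair of the class that was not counted, the difference in the gas phase is kept as the estimate in the conductor-like model of acetonitrile, with 3.1 kcal/mol either way covering eight cases out of ten; the lower member stays the lower in 399 of 447 pairs that can be ranked; the 1.4 kcal/mol of a difference compares with 6.7 kcal/mol for a reaction energy on its own: at least double; agreement between the two settings is counted; the accuracy of the continuum model is a separate matter.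

This pair: a change of 1.1 kcal/mol in the difference, within the 3.1 kcal/mol that covers eight pairs in ten; the 3,5-difluorophenyl member stays the lower member, in the gas phase and in the conductor-like model of acetonitrile.

How often such an estimate holds was counted on some computed cases of the class; for further cases it may hold less often.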